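What happens to this oxygen transfer when the isopropyl group on the peracid is swapped for a 3,5-difluorophenyl group?

Let us begin with the drawing, before any energy. The isopropyl member, written out whole, is `COC(=O)O[CH:8]=[CH2:10].CC(C)[C:6](=[O:9])[O:4][OH:7]>>COC(=O)O[C@H:8]1[CH2:10][O:7]1.CC(C)[C:6]([OH:9])=[O:4]`. In the alkene `[CH2:10]=[CH:8]OC(=O)OC`, C8 carries the carbonate oxygen and C10 is the methylene end. In the peracid `CC(C)[C:6](=[O:9])[O:4][OH:7]`, C6 holds the isopropyl group, the carbonyl oxygen O9 and the peroxide oxygen O4, and O4 leads on to O7, which bears H7. The other member uses the same alkene with the peracid `[O:9]=[C:6]([O:4][OH:7])c1cc(F)cc(F)c1`, so the one change is the group on C6. As drawn, C10-O7 and C8-O7 form, O7-O4 and O7-H7 break, and H7-O9 forms. C6 itself forms and breaks no bond as drawn; it stands next to O4 and O9, and the changed group hangs on C6.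

The forecaster reasoned that a peracid poorer in electrons should transfer its oxygen more readily. Two fluorines on the ring would draw electron density away from the carbonyl carbon. That should make the outer oxygen a stronger electrophile. The isopropyl group should instead feed electron density in and make the oxygen-oxygen bond less willing to break. The forecaster expected the 3,5-difluorophenyl peracid to have the lower barrier and guessed a size for the gap.

The setting, unless another is named: electronic energy, ωB97M-V/def2-TZVP//B3LYP-D3(BJ)/def2-SVP, the gas phase; a barrier is measured from the separated molecules. On the direction of the effect, the blind forecast that the 3,5-difluorophenyl member would have the lower barrier holds: the barrier in electronic energy above the separated molecules at ωB97M-V/def2-TZVP//B3LYP-D3(BJ)/def2-SVP in the gas phase for the 3,5-difluorophenyl member, 22.8 kcal/mol, is lower than that for the isopropyl member, 25.8 kcal/mol. The blind forecast of 3.0 kcal/mol for the gap by which the 3,5-difluorophenyl member would lie below the other, both barriers taken in electronic energy above the separated molecules at ωB97M-V/def2-TZVP//B3LYP-D3(BJ)/def2-SVP in the gas phase, came out exactly right, which counts as a hit. Read from one member to the other in the calculation, the barrier in electronic energy above the separated molecules at ωB97M-V/def2-TZVP//B3LYP-D3(BJ)/def2-SVP in the gas phase of the isopropyl member lies 3.0 kcal/mol above that of the 3,5-difluorophenyl member.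

Now look inside each transition state. Charges are IAO charges and bond orders are Wiberg bond orders in the IAO basis, at B3LYP-D3(BJ)/def2-SVP. Begin at O4, the atom bonded to C6, and ask about O7-O4. Set against one of the forming carbon-oxygen bonds, O7-O4 is further along than C8-O7 at the transition state of the isopropyl member, and O7-O4 is further along than C8-O7 at the transition state of the 3,5-difluorophenyl member. Set against the bond to hydrogen, O7-O4 is further along than O7-H7 at the transition state of the isopropyl member, and O7-O4 is further along than O7-H7 at the transition state of the 3,5-difluorophenyl member.

Then follow the hydrogen as it moves from O7 to O9: H7-O9 and O7-H7 are about equally far along at the transition state of the isopropyl member, and H7-O9 and O7-H7 are about equally far along at the transition state of the 3,5-difluorophenyl member. Now compare that shift with the methylene end of the alkene: C10-O7 is further along than H7-O9 at the transition state of the isopropyl member, and at the transition state of the 3,5-difluorophenyl member, H7-O9 is less advanced than C10-O7.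

Step back to the saddle point as a whole. The transition state is early in both members. Across the bonds and the reacting atoms, the two members are about the same in the mean share of their change in bond order that the several forming and breaking bonds have made, the charge on C10, the charge on C8, the charge on O7, the charge on H7, the charge on O4, the charge on O9 and the synchronicity, all at the transition state.

At the far end of the path, the reaction energy in electronic energy between the separate, relaxed molecules of the two sides at ωB97M-V/def2-TZVP//B3LYP-D3(BJ)/def2-SVP in the gas phase for the 3,5-difluorophenyl member, -51.8 kcal/mol, is lower than that for the isopropyl member, -50.1 kcal/mol. Then the two barriers once again: the barrier in electronic energy above the separated molecules at B3LYP-D3(BJ)/def2-SVP in the gas phase for the isopropyl member, 14.4 kcal/mol, is higher than that for the 3,5-difluorophenyl member, 12.4 kcal/mol.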